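The forecaster's first thought was of the reaction as drawn: `C(OC([C@@H](NC(=O)Cn1c(=O)[c:6](ccc1)[O-:1])C(C)C)=O)c1ccccc1.[Br:9][CH2:7]C=C>>O=c1[c:6]([O:1][CH2:7]C=C)cccn1CC(=O)N[C@@H](C(C)C)C(OCc1ccccc1)=O.[Br-:9]`.

The step is an SN2 attack on an alkyl halide by an aryloxide.

The forecaster reasoned that the negatively charged oxygen O1 would attack C7 from the back and push out bromide in one concerted step.

How high should the barrier be? The forecaster reasoned that the anion would begin in electrostatic attraction to the polarised allyl bromide. It pictured the barrier as the internal climb out of that well. It judged the oxygen to be a soft, stabilised nucleophile with its charge spread into the ring. Part of that stabilisation would have to be given up at the transition state, and the forecaster expected this to raise the barrier somewhat. The forecaster expected the vinyl group beside C7 and the excellent leaving group to lower it. It concluded that the barrier would be a balance of these effects.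

How far should the two bonds have changed at the saddle point? The forecaster expected a clearly exothermic step, with a strong carbon-oxygen bond forming and a weak carbon-bromine bond breaking. It reasoned that the transition state should therefore be somewhat early to central. It expected C7-Br9 to be stretched and O1-C7 to remain long.

Now the calculation. The source of both geometries and energies is OrbMol v2, which is a neural network potential.

Barriers count from the two partners' complex, as gas-phase electronic energy, save where noted.

For this displacement the calculation returns a 13.1 kcal/mol barrier. The blind guess of 12.0 kcal/mol for the barrier proved 1.1 kcal/mol too low. The path was followed from one starting conformer.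

What do the drawn bonds look like on each side? In the reactant, O1 bears the formal negative charge and is bonded to C6 alone, while C7 is bonded to Br9. In the product, O1 is bonded to both C6 and C7, and bromide stands apart as an anion.

And between those two pictures? GFN2-xTB supplied both the charges and the Wiberg bond orders. The saddle point carries a bond order of 0.24 for O1-C7 at the saddle, a bond order of 0.50 for C7-Br9 and a bond order of 1.37 for C6-O1. On the two partners, the substrate has given up charge at the transition state, and the allyl bromide has taken up charge at the saddle point.

How long is the breaking bond? The allyl bromide has C7-Br9 of length 1.98 Å at the reactant end, and the optimised saddle point shows C7-Br9 of length 2.42 Å at the saddle. The forecast of 2.32 Å for C7-Br9 lay 0.10 Å too short.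

What separates the oxygen from the carbon? The product has an O1-C7 length of 1.45 Å at the product end of the path, and the saddle point has an O1-C7 distance of 2.12 Å at the transition state. The guess of 2.00 Å for O1-C7 ended up 0.12 Å too short. The potential mimics ωB97M-V in def2-TZVPD.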